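`C=[CH2:1].N[N:3](O)[CH:4]=O`

Which bonds have to be made and broken among the named atoms C1, H1, N3 and C4 in `C=[CH2:1].N[N:3](O)[CH:4]=O>>C=[CH:1][CH:4]=O.N[NH:3]O`?

A carbon-carbon bond forms, a hydrogen-nitrogen bond forms, a carbon-hydrogen bond breaks and a carbon-nitrogen bond breaks: this pattern the step shares with the other members of its class, steps that start from two molecules, all from a public data set, all recomputed at one level. The sorting looks at the changing bonds and at which of them share an atom, at nothing beyond in the molecules; the members hold up to 10 non-hydrogen atoms.

What are the two molecules? One is ethene, two carbons joined by a double bond, with C1 as one of those carbons and H1 as one of its hydrogens. The other has two nitrogens joined by a single bond: the outer nitrogen is an amino group, and the inner one is N3, which bears a hydroxyl group and a formyl group.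

What sits at the reacting atoms? C1 bears H1, another hydrogen and the double bond to its neighbouring carbon. C4 is the formyl carbon, with its own hydrogen and a double bond to oxygen. N3 has three single bonds, to the amino nitrogen, to the hydroxyl oxygen and to C4.

What changes between these atoms? In the same step C1-H1 breaks, N3-C4 breaks, C4-C1 forms and N3-H1 forms. At the saddle point the reacting atoms C1, H1, N3 and C4 make up a ring of four atoms.

What is new in the products? C1 now bears the formyl carbon C4, which makes propenal, and N3 now bears the former H1.

The two barriers told here count from the separated molecules; in this class two molecules meet at the saddle point; all at B3LYP-D3(BJ)/def2-SVP in the gas phase, the geometries and harmonic frequencies too. Vibrations keep half a quantum each even at absolute zero: the zero-point energy; its change on the way to the saddle point goes into the barrier. -1.8 kcal/mol: that is the correction of this step, whose barrier is 61.3 kcal/mol in electronic energy and 59.5 kcal/mol with zero-point energy. Over 130 counted steps of the class: a median correction of -1.6 kcal/mol, -2.6 kcal/mol to -0.4 kcal/mol for four in five; this step's correction lies inside that range. With only the electronic barrier of a further step in hand: take off 1.6 kcal/mol, keep 1.2 kcal/mol as margin; at least four of five counted steps lay inside. For this step the median correction gives 59.7 kcal/mol, the computed barrier 59.5 kcal/mol: a gap of 0.2 kcal/mol, inside the margin.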